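The forecaster pictured `CC[N+:9](=[CH2:1])[O-:2].c1coc([C:8]#[CH:5])c1>>CC[N:9]1[CH2:1][CH:5]=[C:8](c2ccco2)[O:2]1` as C1 reaching for the terminal carbon C5 and O2 reaching for the internal carbon C8. The step drawn here, read from left to right, is a 1,3-dipolar cycloaddition of a nitrone to an alkyne. Partner A is `[CH2:1]=[N+:9]([O-:2])CC`, which bears C1, O2 and N9, and partner B is `[CH:5]#[C:8]c1ccco1`, which bears C5 and C8. In the drawing, partner A carries an ethyl group on N9, a formal positive charge on N9 and a formal negative charge on O2, while partner B carries a furan ring on C8 and a hydrogen on C5. The bonds C1-C5 and O2-C8 form, C1-N9 drops to a single bond and the triple bond C5-C8 becomes a double bond. The product ring holds five atoms, N9, C1, C5, C8 and O2, and the formal charges are gone.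

The forecaster mistakenly reasoned that C1 should be the larger end of the filled orbital of partner A, though in a nitrone the larger end is the oxygen. It reasoned that C5 should carry the larger coefficient of the empty orbital of partner B. The forecaster concluded that this carbon-carbon contact would be the better matched one, so it expected C1-C5 to be the shorter forming bond. The forecaster assumed that O2 would be the more nucleophilic end and would attach at C8. The forecaster thought that the furan ring would stabilise partial positive character at C8, and it expected O2-C8 to stay longer. The forecaster argued that the ethyl group on N9 would raise the barrier slightly. It reasoned that conjugation of the triple bond with the furan ring should narrow the frontier gap of partner B, and it expected the addition to be somewhat easier for that. The forecaster judged the ring closure to be exothermic, so it expected an early transition state with both forming bonds still long.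

The calculation locates a saddle point with a single imaginary frequency of 391i cm-1. The path runs in one stage. The reacting atoms form a ring of five atoms at this point. How far apart do the two reacting ends stand at the saddle point? The optimised structure has C1-C5 at 2.09 Å at the transition state, and the forecast of 2.18 Å for C1-C5 was 0.09 Å too long, which counts as a hit. For the contact between the oxygen and the internal carbon, the same structure has O2-C8 at 2.33 Å, and the forecast of 2.40 Å for O2-C8 was 0.07 Å too long, which counts as a hit. The closed ring of the product has C1-C5 at 1.50 Å at the product end of the path and O2-C8 at 1.37 Å.

By bond order is meant the Wiberg bond order in the IAO basis, by charge the IAO charge, at B3LYP-D3(BJ)/def2-SVP. Against that measure, the two contacts carry a bond order of 0.40 for C1-C5 at the transition state and a bond order of 0.22 for O2-C8. The bonds that the partners bring with them stand at a bond order of 1.37 for C1-N9, a bond order of 2.43 for C5-C8 and a bond order of 1.27 for N9-O2. C1-C5 has made 38% of its change in bond order, and O2-C8 has made 21% of its change in bond order. On average the two forming bonds stand at 30% of their change in bond order, and the saddle point has a synchronicity of 0.70 at the transition state. The blind forecast that the transition state would be early holds: the transition state is early. On the sequence of the two contacts, along the path C1-C5 changes before O2-C8. Of the stretching of the two forming bonds in the imaginary mode, C1-C5 makes up 80%.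

Turning to the frontier orbitals, partner A has the HOMO of partner A at -6.1 eV at B3LYP-D3(BJ)/def2-SVP and the LUMO of partner A at -0.7 eV at B3LYP-D3(BJ)/def2-SVP. Partner B has the HOMO of partner B at -6.2 eV at B3LYP-D3(BJ)/def2-SVP and the LUMO of partner B at -0.9 eV at B3LYP-D3(BJ)/def2-SVP. Across the two partners, the gap from the HOMO of partner B to the LUMO of partner A at B3LYP-D3(BJ)/def2-SVP, 5.5 eV, is larger than the gap from the HOMO of partner A to the LUMO of partner B at B3LYP-D3(BJ)/def2-SVP, 5.2 eV.

Unless the sentence names something else, read every energy as electronic energy at B3LYP-D3(BJ)/def2-TZVP on geometries from B3LYP-D3(BJ)/def2-SVP in the gas phase and every barrier as measured from the separated molecules. The cost of reaching the saddle point can be split between the partners: the electronic distortion energy of partner A at B3LYP-D3(BJ)/def2-SVP in the gas phase, 10.6 kcal/mol, is larger than that of partner B, 9.1 kcal/mol. The 10.6 kcal/mol of electronic energy to distort partner A, the 9.1 kcal/mol of electronic energy to distort partner B and the electronic interaction energy of -12.8 kcal/mol between them add up to the barrier of 6.9 kcal/mol in electronic energy above the separated molecules at B3LYP-D3(BJ)/def2-SVP in the gas phase. The surrounding medium comes in next. Going from the gas phase to the SMD (solvation model based on density) continuum model of toluene at B3LYP-D3(BJ)/def2-SVP, in electronic energy, raises the barrier, counted from the separated molecules, by 1.3 kcal/mol. Going from the gas phase to the SMD (solvation model based on density) continuum model of acetonitrile at B3LYP-D3(BJ)/def2-SVP, in electronic energy, raises the barrier, counted from the separated molecules, by 1.6 kcal/mol. One question remains, how the height of the barrier depends on the method. One set of structures, the saddle point and the minima on both sides as optimised at B3LYP-D3(BJ)/def2-SVP, gives a barrier in electronic energy above the separated molecules in the gas phase of 6.9 kcal/mol at B3LYP-D3(BJ)/def2-SVP, 9.7 kcal/mol at M06-2X/6-31G(d), 13.3 kcal/mol at ωB97M-V/def2-TZVP, 13.1 kcal/mol at ωB97X-D/6-311+G(d,p) and 11.6 kcal/mol at B3LYP-D3(BJ)/def2-TZVP. The blind forecast of 13.5 kcal/mol for the barrier in electronic energy above the separated molecules at B3LYP-D3(BJ)/def2-TZVP//B3LYP-D3(BJ)/def2-SVP in the gas phase was 1.9 kcal/mol too high, which counts as a hit.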